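`CS[C:2]([O:5][C@H:6](C#N)[CH2:4]C)=[S:1]>>C/[CH:4]=[CH:6]\C#N.CS[C:2](=[O:5])[SH:1]`

`CS[C:2](=[S:1])[O:5][C@H:6](C#N)[CH2:4]C(F)(F)F>>CS[C:2]([SH:1])=[O:5].N#C/[CH:6]=[CH:4]\C(F)(F)F`

Taken from left to right as drawn, each of the two reactions is a Chugaev elimination.

The single change between the two structures lies at C4: the methyl member has a methyl group on that carbon, the trifluoromethyl member a trifluoromethyl group. On the left-hand side of each reaction stands one molecule. In it O5 joins C2 to C6; C2 is double-bonded to S1 and carries a methylsulfanyl group, C6 carries the cyano group, and C4, bonded to C6, carries H4. On the right-hand side stand two molecules. One is an alkene with C4 and C6 as its double-bonded carbons. The other is built on C2, which is double-bonded to O5 and singly bonded to S1, and S1 carries the former H4. In both reactions H4-S1 forms, H4-C4 breaks and C6-O5 breaks. C4-C6 rises to a double bond, O5-C2 rises to a double bond, and C2-S1 drops to a single bond. On both sides the changed group sits on C4, itself an atom whose bonds change, and next to C6.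

The four reaction energies are computed at B3LYP-D3(BJ)/def2-SVP for the gas phase; lower means further towards the negative; at 1.0 kcal/mol or less apart, two reaction energies are too close to call; one definition serves both members: right-hand side less left-hand side, taken between the separate, relaxed molecules of the two sides; the same structures, optimised at B3LYP-D3(BJ)/def2-SVP, are used for both kinds of energy, and the harmonic frequencies come from that level; in the zero-point-corrected energy each molecule's electronic energy is raised by the zero-point energy of its harmonic vibrations.

For the reaction energy in electronic energy the calculation returns 6.2 kcal/mol for the methyl member and 13.7 kcal/mol for the trifluoromethyl member; the difference comes to 7.5 kcal/mol, and the lower value belongs to the methyl member.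

In the zero-point-corrected energy the methyl member shows a reaction energy of 1.5 kcal/mol, the trifluoromethyl member one of 9.0 kcal/mol; the methyl member's reaction energy is the lower of the two, by 7.5 kcal/mol.

The trifluoromethyl member's reaction energy less the methyl member's equals the energy of an exchange on paper, in which the trifluoromethyl member's reaction runs forwards and the methyl member's backwards.

On going from electronic energy to the zero-point-corrected energy the reaction energy of the methyl member shifts by -4.7 kcal/mol, the one of the trifluoromethyl member by -4.7 kcal/mol: the difference stays at +7.5 kcal/mol, the same to the tenth.

For 124 counted pairs from 141 reactions of the class, this change of the kind of energy shifts a reaction energy by 5.1 kcal/mol and the difference within a pair by 0.2 kcal/mol, median sizes; in eight pairs out of ten the difference changes by at most 0.4 kcal/mol; of 96 pairs with a lower member in electronic energy, that member is still the lower in the zero-point-corrected energy in 94, the other one in none, and the call is too close in 2; the pairs counted for the class include this pair.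

On a further pair from this class, estimate the difference in the zero-point-corrected energy by the one in electronic energy; eight times out of ten the two lie within 0.4 kcal/mol; in 94 of the 96 ranked pairs the lower member stays the same; single reaction energies are shifted at least twice as much, 5.1 kcal/mol against 0.2 kcal/mol in the median; the accuracy of the harmonic treatment is not what these counts test.

In this pair the difference is the same to the tenth at both settings, within the rule's 0.4 kcal/mol; the ranking is the same both times: the methyl member lies lower in electronic energy and in the zero-point-corrected energy.

How often such an estimate holds was counted on some computed cases of the class; for further cases it may hold less often.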